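`[CH:5]#[N+:9][NH-:3].c1cc([C:1]#[CH:6])ccn1`

When the group on C1 of a terminal alkyne is exchanged, what else changes from member to member along with the barrier to closing a pyrazole ring?

What do the five members share? Each starts from the same nitrile imine, `[CH:5]#[N+:9][NH-:3]`, a chain of three heavy atoms. C5, which carries one hydrogen, is triple-bonded to N9, which bears the formal positive charge, and N9 is joined to N3, which bears the formal negative charge and one hydrogen. The other reactant is an alkyne with a hydrogen on C6 and the varied group on C1. With the 4-pyridyl group, the whole reaction is drawn as `[CH:5]#[N+:9][NH-:3].c1cc([C:1]#[CH:6])ccn1>>c1cc(-[c:1]2[cH:5][n:9][nH:3][cH:6]2)ccn1`.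

Which bonds are involved? Two bonds form, C5-C1 and N3-C6, and at the transition state the reacting atoms make a ring of five atoms. Going round the product ring, the atoms run C1, C5, N9, N3, C6, and back to C1. No bond is drawn as breaking. C5-N9 and C1-C6, both drawn triple on the reactant side, are ring bonds on the product side, and the formal charges of N9 and N3 are gone.

What differs, and how near to the reacting atoms does it sit? The one varied position is the group on C1, and in every member a ring carbon of that group is bonded directly to C1, an atom of the new ring. C6 carries the same hydrogen throughout, and the nitrile imine is the same throughout.

How do the groups sort as drawn? Three members carry a benzene ring with a substituent para to the alkyne: the 4-(methoxycarbonyl)phenyl member, `[CH:6]#[C:1]c1ccc(C(=O)OC)cc1`, the 4-acetylphenyl member, `[CH:6]#[C:1]c1ccc(C(C)=O)cc1`, and the 4-bromophenyl member, `[CH:6]#[C:1]c1ccc(Br)cc1`. In the first two of these a carbonyl carbon is joined to the ring, as part of an ester group in one and a ketone in the other, and in the third a bromine atom is. The 4-pyridyl member, `[CH:6]#[C:1]c1ccncc1`, also has a six-membered ring, with a ring nitrogen in that para position. The oxazol-2-yl member, `[CH:6]#[C:1]c1ncco1`, is drawn differently again: its ring has five atoms, and the carbon joined to C1 lies between the ring oxygen and the ring nitrogen.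

How high is the climb for each member? The energies that answer this need a convention: unless something else is named, an energy here is an electronic energy at ωB97M-V/def2-TZVP on geometries from B3LYP-D3(BJ)/def2-SVP in the gas phase and a barrier is counted from the separated molecules. In rising order of the barrier in electronic energy above the separated molecules at ωB97M-V/def2-TZVP//B3LYP-D3(BJ)/def2-SVP in the gas phase: the oxazol-2-yl member, 4.8 kcal/mol; the 4-pyridyl member, 8.7 kcal/mol, and the 4-(methoxycarbonyl)phenyl member, 9.3 kcal/mol, and the 4-acetylphenyl member, 9.3 kcal/mol, and the 4-bromophenyl member, 9.6 kcal/mol, about the same. The spread comes to a range of 4.8 kcal/mol between the lowest and the highest value of the barrier in electronic energy above the separated molecules at ωB97M-V/def2-TZVP//B3LYP-D3(BJ)/def2-SVP in the gas phase in the series. Next to it stands a range of 4.6 kcal/mol between the lowest and the highest value of the barrier in electronic energy above the separated molecules at B3LYP-D3(BJ)/def2-SVP in the gas phase in the series.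

With the barriers in view, what else varies from member to member? One quantity at a time: the reaction energy, then the distances at the saddle point, then how evenly the two new bonds close.

Does the reaction energy vary along with the barrier? In every member the product holds the pyrazole ring, with the group still on C1 and the hydrogen still on N3. In rising order of the reaction energy in electronic energy between the separate, relaxed molecules of the two sides at ωB97M-V/def2-TZVP//B3LYP-D3(BJ)/def2-SVP in the gas phase: the oxazol-2-yl member, -117.0 kcal/mol; the 4-pyridyl member, -111.6 kcal/mol, and the 4-(methoxycarbonyl)phenyl member, -111.0 kcal/mol, and the 4-acetylphenyl member, -111.0 kcal/mol, and the 4-bromophenyl member, -110.6 kcal/mol, about the same.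

Where on the path does the saddle point stand, and do the two new bonds close evenly? By bond order is meant the Wiberg bond order in the IAO basis, at B3LYP-D3(BJ)/def2-SVP. The transition state is early in all five members.

Two distances describe each saddle point: C5-C1 on the side of the group, and N3-C6 on the side of the alkyne carbon that bears hydrogen. Take the 4-pyridyl member: its optimised structure has C5-C1 at 2.37 Å and N3-C6 at 2.32 Å at the transition state of the 4-pyridyl member and a synchronicity of 1.00 at the transition state of the 4-pyridyl member. The two forming bonds have made 16% of their change in bond order on average at the transition state of the 4-pyridyl member. At the transition state of the 4-pyridyl member, N3-C6 and C5-C1 are about equally far along.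

Now the three benzene rings. With the ester group, the saddle point has C5-C1 at 2.36 Å and N3-C6 at 2.34 Å at the transition state of the 4-(methoxycarbonyl)phenyl member and a synchronicity of 1.00 at the transition state of the 4-(methoxycarbonyl)phenyl member. The two forming bonds have made 17% of their change in bond order on average at the transition state of the 4-(methoxycarbonyl)phenyl member. At the transition state of the 4-(methoxycarbonyl)phenyl member, C5-C1 and N3-C6 are about equally far along.

The ring that bears bromine comes next, with C5-C1 at 2.34 Å and N3-C6 at 2.36 Å at the transition state of the 4-bromophenyl member and a synchronicity of 0.99 at the transition state of the 4-bromophenyl member. The two forming bonds have made 17% of their change in bond order on average at the transition state of the 4-bromophenyl member. At the transition state of the 4-bromophenyl member, C5-C1 and N3-C6 are about equally far along.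

For the ketone, the computed structure holds C5-C1 at 2.38 Å and N3-C6 at 2.29 Å at the transition state of the 4-acetylphenyl member and a synchronicity of 0.96 at the transition state of the 4-acetylphenyl member. Bond by bond, C5-C1 stands at 16% of its change in bond order at the transition state of the 4-acetylphenyl member, and N3-C6 stands at 18% of its change in bond order.

That leaves the oxazol-2-yl member, with its ring oxygen and ring nitrogen beside the carbon joined to C1. Its saddle point has C5-C1 at 2.35 Å and N3-C6 at 2.44 Å at the transition state of the oxazol-2-yl member and a synchronicity of 0.99 at the transition state of the oxazol-2-yl member. At the transition state of the oxazol-2-yl member, C5-C1 and N3-C6 are about equally far along. The two forming bonds have made 15% of their change in bond order on average at the transition state of the oxazol-2-yl member.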